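Look at the step as drawn, `CC(=O)C1(C(C)=O)CC[C:5](=[O+:3][O-:9])[CH2:7]C1>>CC(=O)C1(C(C)=O)CC[C:5]([O:3][OH:9])=[CH:7]C1`. You have a six-membered ring carrying two acetyl groups on one carbon, and opposite that carbon in the ring sits C5, the carbon of the carbonyl oxide. C5 is bonded to O3, and O3 to the end oxygen O9, with O3 drawn positive and O9 negative. Next to C5 in the ring stands C7, a methylene carbon, and H7 is one of its two hydrogens.

As drawn, from left to right, this step is a 1,4-shift of a hydrogen from the syn alkyl group of a carbonyl oxide to its end oxygen.

What has to change? H7-C7 breaks and H7-O9 forms. In the same step, C7-C5 rises to a double bond and C5-O3 drops to a single bond. Where does H7 stand at the transition state, and how high is the climb to reach it?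

Take the geometry. The optimised structure has 1.40 Å for H7-O9 and 1.33 Å for H7-C7 at the transition state. For comparison, the two ends of the path have an H7-C7 distance of 1.11 Å at the reactant end of the path and an H7-O9 distance of 0.97 Å at the product end of the path.

How far has each bond come? By bond order is meant the Wiberg bond order in the IAO basis, by charge the IAO charge, at B3LYP-D3(BJ)/def2-SVP. At the transition state you find a bond order of 0.35 for H7-O9 at the transition state and a bond order of 0.52 for H7-C7. The two bonds of the heavy atoms stand at a bond order of 1.30 for C7-C5 and a bond order of 1.32 for C5-O3. Now compare the progress: H7-O9 has covered 40% of the way to its product bond order, and H7-C7 has covered 43% of the way to its product bond order. H7-C7 and H7-O9 are about equally far along at the transition state. And the place of this point on the path? The saddle point is central, and the path runs in one stage.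

What about the charge on the hydrogen in transit? The calculation has H7 with a charge of 0.15 e at the reactant end of the path and H7 with a charge of 0.23 e at the transition state. The receiving oxygen shows O9 with a charge of -0.46 e at the reactant end of the path and O9 with a charge of -0.40 e at the transition state.

Now for the energy. Here the level is ωB97X-D/def2-SVP//B3LYP-D3(BJ)/def2-SVP in the gas phase, energies are told in electronic energy and a barrier is measured from the minimum at the reactant end of the path, save where something else is named. The step has a 14.2 kcal/mol barrier in electronic energy above the minimum at the reactant end of the path at ωB97X-D/def2-SVP//B3LYP-D3(BJ)/def2-SVP in the gas phase. And where does it end? It ends with a reaction energy of -20.7 kcal/mol in electronic energy between the minima at the two ends of the path at ωB97X-D/def2-SVP//B3LYP-D3(BJ)/def2-SVP in the gas phase.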